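`N=[C:3]=[CH:7]C1OC1O.[H][H]>>[H]/N=[CH:3]/[CH2:7]C1OC1O` Which comes furthest by the transition state: the breaking of the bond between the two hydrogen atoms, or the forming of one of the two new carbon-hydrogen bonds at the cumulated carbon pair?

As drawn, a hydrogen molecule adds across the carbon-carbon double bond of a ketenimine whose end carbon bears a hydroxy-substituted epoxide ring. C7-Ha forms, C3-Hb forms, and Ha-Hb breaks. The reacting atoms make a ring of four at the transition state. In the names used for the two molecules, partner A is `[H][H]`, which bears Ha and Hb, and partner B is `N=[C:3]=[CH:7]C1OC1O`, which bears C3 and C7. For the hydrogen molecule and the ketenimine, where the path begins, the two partners lie side by side in one complex.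

The Wiberg bond orders (IAO basis, at B3LYP-D3(BJ)/def2-SVP) of the bonds that change, each at the reactant end of the path, at the transition state and at the product end: C7-Ha 0.00, 0.06, 0.93; C3-Hb 0.00, 0.48, 0.92; Ha-Hb 0.99, 0.32, 0.00; C7-C3 1.74, 1.35, 1.01. For the bond within the hydrogen molecule and the two new bonds to carbon, the calculation finds that at the transition state Ha-Hb, which breaks, has gone through 68% of its change in bond order, the most among the bonds that form or break, and C7-Ha, which forms, through 7%, the least. Ha is the hydrogen that ends on C7, the carbon next to the epoxide ring. The bending of the ketenimine and the stretching of Ha-Hb each have a cost: to reach its shape at the transition state partner B needs 43.0 kcal/mol of electronic energy and partner A 9.5 kcal/mol at B3LYP-D3(BJ)/def2-SVP in the gas phase: the larger part of the distortion is partner B's.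

Again reactant end, transition state, product end of the path: the named atoms' IAO charges, at B3LYP-D3(BJ)/def2-SVP, in e: Ha 0.02, 0.24, 0.14; Hb -0.03, 0.21, 0.11; C3 0.22, 0.02, 0.05; C7 -0.31, -0.30, -0.27. C3 is the central carbon of the cumulated unit, doubly bonded to nitrogen on one side and to C7 on the other, and on the way to the transition state C3 has become more negative by 0.20 e: the largest such shift among the named atoms. Hb is the hydrogen that ends on this imine carbon, and on the way to the transition state Hb has become more positive by 0.24 e: the largest such shift among the named atoms. Added up over the changing bonds that end at one atom, the Wiberg orders at the reactant end of the path, at the transition state and at the product end come to: C3 (C3-Hb and C7-C3): 1.74, 1.83, 1.93, at the transition state neither lowest nor highest by as much as 0.10; Hb (C3-Hb and Ha-Hb): 0.99, 0.80, 0.92, lowest at the transition state.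

For the addition of the hydrogen molecule to the C7-C3 unit the computation yields a 56.8 kcal/mol barrier in electronic energy above the separated molecules at ωB97M-V/def2-TZVP//B3LYP-D3(BJ)/def2-SVP in the gas phase.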